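Let us begin with what the forecaster has on the board and what it lacks. It has the two drawn structures, `N[C:5](=[O:8])[CH2:3][C:9]#[N:1]` and `N[C:5]([O:8][N+:1]#[C-:9])=[CH2:3]`, the list of bonds that change, and the method and medium that the calculation will use. It has no energy, no distance and no bond order.

We read the drawing ourselves for a moment. The methylene carbon C3 carries the cyano group through C9, and its other neighbour is C5, the carbon that bears the amino group and the oxygen O8. In the product the cyano group hangs on O8 through its nitrogen N1, and C9 is a terminal carbon with a formal negative charge next to a positive N1. O8-N1 forms and C3-C9 breaks. C5-C3 rises to a double bond, and C5-O8 drops to a single bond. The reacting atoms C3, C9, N1, O8 and C5 close a ring of five at the transition state.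

Now the reasoning from the structures alone. The forecaster reasoned that an isocyanide unit bound to oxygen would be a poorly stabilised arrangement. It reasoned that the conjugation of the amide would be traded for a weaker enamine-type one. The step should therefore cost much energy. The forecaster pictured a cyano group that would have to bend and bridge two badly aligned atoms, so that the barrier should lie above that of an ordinary rearrangement. The forecaster inferred that a step so costly should have a transition state that looks like the product. The carbon-carbon bond was expected to be stretched almost to the point of being gone, and the oxygen-nitrogen bond was expected to be approaching its final length while still being longer than in the product.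

We turn to the calculation, geometry before energy. The saddle point it locates shows lengths of 1.41 Å for O8-N1 and 2.13 Å for C3-C9 at the transition state. For reference, the calculation gives a C3-C9 distance of 1.46 Å at the reactant end of the path and an O8-N1 distance of 1.31 Å at the product end of the path. A word on definitions: charges are IAO charges and bond orders are Wiberg bond orders in the IAO basis, at B3LYP-D3(BJ)/def2-SVP. On that footing O8-N1 stands at 89% of its change in bond order at the transition state, and C3-C9 stands at 60% of its change in bond order. As for the sequence, along the path O8-N1 changes before C3-C9, and the path runs in one stage.

How high is all this? A convention comes in here: unless something else is named, an energy here is an electronic energy at ωB97M-V/def2-TZVP on geometries from B3LYP-D3(BJ)/def2-SVP in the gas phase, and a barrier is counted from the minimum at the reactant end of the path. The calculation gives a reaction energy of 96.6 kcal/mol in electronic energy between the minima at the two ends of the path at ωB97M-V/def2-TZVP//B3LYP-D3(BJ)/def2-SVP in the gas phase. For the climb itself, the same saddle point gives a barrier in electronic energy above the minimum at the reactant end of the path in the gas phase of 114.8 kcal/mol at B3LYP-D3(BJ)/def2-SVP, 116.7 kcal/mol at M06-2X/def2-TZVP and 115.2 kcal/mol at ωB97M-V/def2-TZVP.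

Now the guesses, one at a time. On the forming bond, the blind forecast of 1.75 Å for O8-N1 at the transition state came out 0.34 Å too long. On the breaking bond, the forecast of 2.15 Å for C3-C9 came out 0.02 Å too long, which counts as a hit. On where the saddle point lies along the path, the blind forecast that the transition state would be late holds: the saddle point is late. On the height, the blind forecast of 82.0 kcal/mol for the barrier in electronic energy above the minimum at the reactant end of the path at ωB97M-V/def2-TZVP//B3LYP-D3(BJ)/def2-SVP in the gas phase came out 33.2 kcal/mol too low.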